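`[CH3:9][OH:3].FC(F)[C:5](C1CCCC1)=[O:6]>>[CH2:9]=[O:3].FC(F)[C@@H:5](C1CCCC1)[OH:6]`

`[CH3:9][OH:3].FC(F)[C:5](c1ccccn1)=[O:6]>>[CH2:9]=[O:3].FC(F)[C@@H:5](c1ccccn1)[OH:6]`

The two reactions drawn here belong to one class: read from left to right, each is an uncatalysed transfer of two hydrogens from an alcohol to a carbonyl group.

One change between the two drawings: the group on C5. In the cyclopentyl member it is a saturated ring of five carbons; in the 2-pyridyl member it is a six-membered ring of five carbons and one nitrogen, joined to C5 through the ring carbon next to that nitrogen. In both members the group sits directly on C5, an atom that gains a bond, and in the 2-pyridyl member the ring nitrogen is two bonds away from C5. Everything else is shared. Methanol is the hydrogen source: C9 is its methyl carbon, O3 its hydroxyl oxygen, H9 sits on C9 and H3 on O3. The other partner is a ketone, with C5 double-bonded to O6 and carrying a difluoromethyl group in addition to the varied group. Bond changes, the same in both members: H9-C5 forms and H3-O6 forms, while H9-C9 breaks and O3-H3 breaks. C5-O6 drops to a single bond, and C9-O3 rises to a double bond. Products: formaldehyde from the methanol, and from the ketone a secondary alcohol whose C5 holds the former H9, the hydroxyl on O6, the difluoromethyl group and the varied group.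

A barrier means, for both members, the height above the separated molecules; electronic energy and the level B3LYP-D3(BJ)/def2-SVP hold for every barrier here; no structure is optimised anew in the solvent model: the geometries are the gas-phase ones; which barrier is the lower is said only for gaps over 1.0 kcal/mol.

In the gas phase one finds a barrier of 20.1 kcal/mol for the cyclopentyl member and of 21.1 kcal/mol for the 2-pyridyl member: the two lie 1.0 kcal/mol apart, too close to call.

The cyclopentyl member's barrier stands at 21.1 kcal/mol and the 2-pyridyl member's at 22.6 kcal/mol in a conductor-like polarizable continuum model of toluene: the cyclopentyl member has the lower one, by 1.5 kcal/mol.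

The barriers move by +1.0 kcal/mol for the cyclopentyl member and by +1.5 kcal/mol for the 2-pyridyl member between the gas phase and the conductor-like model of toluene: the gap (the 2-pyridyl member's barrier less the cyclopentyl member's) goes from +1.0 kcal/mol to +1.5 kcal/mol and so moves by 0.5 kcal/mol.

For the 250 pairs counted in this class, which 226 reactions make up, the median size of a barrier's move is 1.4 kcal/mol, that of a gap's move 0.2 kcal/mol; 0.5 kcal/mol or less holds for eight of ten gaps; among the 136 pairs with a called gap in the gas phase the order is the same in the conductor-like model of toluene for 121, the other way round for none and too close to call for 15; the count holds this pair too.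

With a further pair of the class in view, what the gap is in the gas phase serves as the estimate in the conductor-like model of toluene, and 0.5 kcal/mol is what eight of ten keep within; against a gap's 0.2 kcal/mol, a barrier's own median move is 1.4 kcal/mol: twice as much or more; these numbers are on the change of medium alone, not on how true the continuum model is.

With 0.5 kcal/mol, the move of this pair's gap lies within the 0.5 kcal/mol that eight of ten keep; the order of the two is too close to call in the gas phase and called in the conductor-like model of toluene, with the cyclopentyl member the lower.

How often such an estimate holds was counted on some computed cases of the class; for further cases it may hold less often.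

The gas-phase barriers are better taken from ωB97M-V/def2-TZVP, which on the same geometries gives 29.8 kcal/mol for the cyclopentyl member and 30.2 kcal/mol for the 2-pyridyl member.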